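`Fc1c(F)c(F)c(/[CH:4]=[CH:5]\[CH2:3][SiH3:7])c(F)c1F`

Two bonds are my business here: Si7-C4 has to form and Si7-C3 has to break. The reaction as drawn is `Fc1c(F)c(F)c(/[CH:4]=[CH:5]\[CH2:3][SiH3:7])c(F)c1F>>Fc1c(F)c(F)c([C@@H:4]([CH:5]=[CH2:3])[SiH3:7])c(F)c1F`. As drawn, from left to right, this step is a 1,3-silyl shift of an allylsilane.

I read the left side. C4 carries the pentafluorophenyl ring and a double bond to C5. C5 is joined by a single bond to C3. C3 is a methylene carbon, and it holds Si7. Si7 carries three hydrogens.

Now the right side. Si7 sits on C4. C4 also carries the ring and one hydrogen, and it is a stereocentre as drawn. C5 and C3 make up a vinyl group, with C3 as its methylene end. So C3-C5 rises to a double bond and C5-C4 drops to a single bond. C5 stands in the middle of the chain in both drawings. The five fluorines stay on the ring, as drawn on both sides. Si7 is the atom that moves: it changes ends on the three-carbon chain C3, C5, C4. That much I can read off the structures. The rest I have to follow along the path.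

Before I do, I fix my terms. The bond orders are of Wiberg's kind, in the IAO basis and the charges are IAO charges. Barriers are counted from the minimum at the reactant end of the path; unless something else is named they are given in electronic energy, in the gas phase, at B3LYP-D3(BJ)/def2-SVP.

Where does the transition state lie? The transition state lies at 47% of the stretch of the path in which the bonds change. I look at Si7 and its two bonds there, Si7-C3 and Si7-C4. 47% into the stretch of the path in which the bonds change, the electronic energy at B3LYP-D3(BJ)/def2-SVP in the gas phase stands at 48.3 kcal/mol above the minimum at the reactant end of the path; Si7-C4 is 2.37 Å long (bond order 0.23), Si7-C3 is 2.42 Å long (0.21).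

How high is the barrier? The climb comes out as a barrier in electronic energy above the minimum at the reactant end of the path at B3LYP-D3(BJ)/def2-SVP in the gas phase that comes to 48.3 kcal/mol. Beside it stands a barrier in electronic energy above the minimum at the reactant end of the path at ωB97M-V/def2-TZVP//B3LYP-D3(BJ)/def2-SVP in the gas phase that comes to 47.7 kcal/mol.

Which of the two bonds has come further at the transition state? At the transition state, Si7-C3 is further along than Si7-C4. How far has the pair come by bond order? The two forming and breaking bonds have made 51% of their change in bond order at the transition state, on average: by that measure (under 40% early, over 60% late) it is central; where it lies on the way, in per cent of the stretch, is another measure.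

Do Si7-C3 and Si7-C4 change together or one after the other? Along the path Si7-C3 changes before Si7-C4. At what point of the stretch does each bond reach the middle of its change? Si7-C3 reaches half of its change at 32% of the stretch of the path in which the bonds change, and Si7-C4 reaches half of its change at 60% of that stretch. The path runs in one stage.

I stay with Si7, C3 and C4 and go on along the path. 98% into the stretch of the path in which the bonds change, the electronic energy at B3LYP-D3(BJ)/def2-SVP in the gas phase stands at 18.8 kcal/mol above the minimum at the reactant end of the path; Si7-C4 is 1.96 Å long (bond order 0.81), Si7-C3 is 2.93 Å long (0.04). At 98% of that stretch the path is not yet at its end: the energy there lies 13.2 kcal/mol above the minimum at the product end of the path. The balance of the step is a reaction energy in electronic energy between the minima at the two ends of the path at B3LYP-D3(BJ)/def2-SVP in the gas phase that comes to 5.6 kcal/mol.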